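`O=[C:5]=[C:1](F)F.CC(=O)[C:2]#[C:9]C(C)(C)C`

Groups first. C1 carries two fluorine atoms, and its neighbour C5 carries the oxygen. C2 carries the acetyl group, C9 carries the tert-butyl group, and a triple bond joins C2 to C9. That is all I need from the two molecules, so I write the step down: `O=[C:5]=[C:1](F)F.CC(=O)[C:2]#[C:9]C(C)(C)C>>CC(=O)[C:2]1=[C:9](C(C)(C)C)[C:5](=O)[C:1]1(F)F`. The step drawn here, read from left to right, is a [2+2] cycloaddition of a ketene with an alkyne to a cyclobutenone. I read the changes off the drawing. Two bonds form, C1-C2 and C5-C9. C1-C5 drops to a single bond. In the product, C9-C2 is drawn as a double bond. The product has a four-membered ring, and the acetyl group and the tert-butyl group both stay on it.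

Now my questions. How high is the barrier of this one saddle point? Which number do I call the barrier? What happens to that number as I change the kind of energy, one kind at a time? Where does the step end?

I fix my convention before I quote anything. Energies are given in electronic energy at ωB97M-V/def2-TZVP//B3LYP-D3(BJ)/def2-SVP in the gas phase and a barrier is counted from the separated molecules, unless something else is named. My starting point is bare electronic energy, and the calculation gives a 6.3 kcal/mol barrier in electronic energy above the separated molecules at ωB97M-V/def2-TZVP//B3LYP-D3(BJ)/def2-SVP in the gas phase.

Zero-point energy is my next stop, and I write down a 6.9 kcal/mol barrier in electronic energy with zero-point energy above the separated molecules at ωB97M-V/def2-TZVP//B3LYP-D3(BJ)/def2-SVP in the gas phase. I check the shift on its own: at B3LYP-D3(BJ)/def2-SVP in the gas phase, electronic energy with zero-point energy in place of electronic energy moves the barrier, counted from the separated molecules, by 0.6 kcal/mol: the two values count as about the same.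

On to enthalpy, where I have a 6.4 kcal/mol barrier in enthalpy above the separated molecules at ωB97M-V/def2-TZVP//B3LYP-D3(BJ)/def2-SVP in the gas phase. At B3LYP-D3(BJ)/def2-SVP in the gas phase, enthalpy in place of electronic energy moves the barrier, counted from the separated molecules, by 0.1 kcal/mol: the two values count as about the same.

Then harmonic free energy, and here I note a 20.9 kcal/mol barrier in free energy (harmonic, 1 atm) above the separated molecules at ωB97M-V/def2-TZVP//B3LYP-D3(BJ)/def2-SVP in the gas phase. At B3LYP-D3(BJ)/def2-SVP in the gas phase, free energy (harmonic, 1 atm) in place of electronic energy raises the barrier, counted from the separated molecules, by 14.6 kcal/mol.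

The low modes are next. Grimme's treatment places each vibration's entropy between that of a harmonic oscillator and that of a free rotor, the softer the vibration the closer to the rotor, while zero-point energy and enthalpy stay harmonic. With that treatment I get a 21.1 kcal/mol barrier in free energy (low modes after Grimme, 1 atm) above the separated molecules at ωB97M-V/def2-TZVP//B3LYP-D3(BJ)/def2-SVP in the gas phase. At B3LYP-D3(BJ)/def2-SVP in the gas phase, free energy (low modes after Grimme, 1 atm) in place of electronic energy raises the barrier, counted from the separated molecules, by 14.8 kcal/mol.

The standard state is the last thing I change. For the harmonic case I take a 19.0 kcal/mol barrier in free energy (harmonic, 1 M) above the separated molecules at ωB97M-V/def2-TZVP//B3LYP-D3(BJ)/def2-SVP in the gas phase. At B3LYP-D3(BJ)/def2-SVP in the gas phase, free energy (harmonic, 1 M) in place of electronic energy raises the barrier, counted from the separated molecules, by 12.7 kcal/mol. For the Grimme case I take a 19.2 kcal/mol barrier in free energy (low modes after Grimme, 1 M) above the separated molecules at ωB97M-V/def2-TZVP//B3LYP-D3(BJ)/def2-SVP in the gas phase. At B3LYP-D3(BJ)/def2-SVP in the gas phase, free energy (low modes after Grimme, 1 M) in place of electronic energy raises the barrier, counted from the separated molecules, by 12.9 kcal/mol.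

That settles the saddle point, and I turn to the ring at the end of the path.

I note a reaction energy that comes to -66.6 kcal/mol in electronic energy between the minima at the two ends of the path at B3LYP-D3(BJ)/def2-SVP in the gas phase.

I also note a reaction energy that comes to -68.5 kcal/mol in electronic energy between the minima at the two ends of the path at ωB97M-V/def2-TZVP//B3LYP-D3(BJ)/def2-SVP in the gas phase.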